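Start with what the drawing shows: `C[c:9]1[cH:8][cH:6]c(=O)o[cH:7]1.C[C:3]#[C:2]C>>C[C:9]1=[CH:8][C@H:6]2C(=O)O[C@@H:7]1[C:2](C)=[C:3]2C`. In the ring on the left, C6 carries a hydrogen and sits next to the carbonyl carbon. C7 also carries a hydrogen and sits next to the ring oxygen. C9 carries a methyl group and is bonded to C7, while C8 links C9 to C6. In the other partner, C2 and C3 are the two ends of the triple bond, and each carries a methyl group. Two bonds form, C6-C3 and C7-C2. On the right, C8-C9 is drawn as a double bond, and C3-C2 is drawn double as well.

The step drawn here, read from left to right, is a Diels-Alder reaction of a 2-pyrone with an alkyne.

A chemist planning this step wants a barrier to work with, yet one saddle point can be quoted in several ways. How high is it? In which kind of energy is it given, and from which starting point is it counted?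

The level is ωB97M-V/def2-TZVP//B3LYP-D3(BJ)/def2-SVP in the gas phase and the energies are given in electronic energy, unless something else is named; a barrier is counted from the separated molecules. The calculation begins with a barrier of 25.0 kcal/mol in electronic energy above the separated molecules at ωB97M-V/def2-TZVP//B3LYP-D3(BJ)/def2-SVP in the gas phase.

Zero-point energy is the vibrational energy that a molecule keeps even at absolute zero. With that term included, the saddle point carries a barrier of 26.1 kcal/mol in electronic energy with zero-point energy above the separated molecules at ωB97M-V/def2-TZVP//B3LYP-D3(BJ)/def2-SVP in the gas phase. Enthalpy is the next kind, with a barrier of 25.4 kcal/mol in enthalpy above the separated molecules at ωB97M-V/def2-TZVP//B3LYP-D3(BJ)/def2-SVP in the gas phase. Free energy comes next, with a barrier of 38.1 kcal/mol in free energy (harmonic, 1 atm) above the separated molecules at ωB97M-V/def2-TZVP//B3LYP-D3(BJ)/def2-SVP in the gas phase. A different treatment of the low modes brings a barrier of 38.3 kcal/mol in free energy (low modes after Grimme, 1 atm) above the separated molecules at ωB97M-V/def2-TZVP//B3LYP-D3(BJ)/def2-SVP in the gas phase. A change of standard state gives a barrier of 36.2 kcal/mol in free energy (harmonic, 1 M) above the separated molecules at ωB97M-V/def2-TZVP//B3LYP-D3(BJ)/def2-SVP in the gas phase. Applying both changes gives a barrier of 36.4 kcal/mol in free energy (low modes after Grimme, 1 M) above the separated molecules at ωB97M-V/def2-TZVP//B3LYP-D3(BJ)/def2-SVP in the gas phase.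

There is a second way to quote the climb for these two partners. The calculation has a barrier of 29.7 kcal/mol in electronic energy above the complex of the two partners at ωB97M-V/def2-TZVP//B3LYP-D3(BJ)/def2-SVP in the gas phase. The same saddle point also carries a barrier of 32.5 kcal/mol in free energy (harmonic, 1 atm) above the complex of the two partners at ωB97M-V/def2-TZVP//B3LYP-D3(BJ)/def2-SVP in the gas phase.

How far apart do the two starting points lie? Counted from the complex of the two partners the barrier in electronic energy at B3LYP-D3(BJ)/def2-SVP in the gas phase is 6.3 kcal/mol higher than counted from the separated molecules. Keep basis-set superposition in mind: with a double-zeta basis, partners that sit close use each other's basis functions, so the complex and the saddle point both come out a few kcal/mol too low relative to the separated molecules.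

That leaves the far end of the path. The step shows a reaction energy of -34.1 kcal/mol in electronic energy between the minima at the two ends of the path at ωB97M-V/def2-TZVP//B3LYP-D3(BJ)/def2-SVP in the gas phase. It also shows a reaction energy of -29.7 kcal/mol in electronic energy between the minima at the two ends of the path at B3LYP-D3(BJ)/def2-SVP in the gas phase.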